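Let us start with what is drawn. On one side we have `[OH-:2]`, an oxygen anion, O2, carrying a single hydrogen. On the other we have `C[S+:6](C)[CH3:3]`, where the positively charged sulfur S6 carries three methyl groups, and C3 is one of them. C3 has three hydrogens and S6 as its neighbours. In the step O2-C3 forms and C3-S6 breaks, and we are left with `CO` and `CSC`, two neutral molecules from two ions.

What would one say from the structures alone? The forecaster reasoned that an open methyl carbon should be the easiest place for such an attack. It reasoned that a neutral sulfide departing from a charged sulfur should leave readily, and that a compact oxygen anion should be an aggressive partner. The forecaster thought that the remaining cost would be the solvent stabilisation that the anion gives up on its approach, so that a barrier should survive in a polar medium. For the reaction energy, the forecaster argued that turning two ions into two neutrals should pay well, and that the new bond to oxygen should be the stronger one. It expected the medium to hold the ions better than the products, yet expected a clear release of energy to remain.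

Now we need a convention before we write any number on the board: barriers are counted from the separated molecules; the geometries were optimised in that medium too; unless something else is named they are given in electronic energy, in a conductor-like polarizable continuum model of acetonitrile, at ωB97M-V/def2-TZVP//B3LYP-D3(BJ)/ma-def2-SVP (with p functions on hydrogen). For our saddle point we then write a barrier in electronic energy above the separated molecules at ωB97M-V/def2-TZVP//B3LYP-D3(BJ)/ma-def2-SVP (with p functions on hydrogen) in a conductor-like polarizable continuum model of acetonitrile that comes to 8.3 kcal/mol. On the height of the climb, the blind forecast of 7.0 kcal/mol for the barrier in electronic energy above the separated molecules at ωB97M-V/def2-TZVP//B3LYP-D3(BJ)/ma-def2-SVP (with p functions on hydrogen) in a conductor-like polarizable continuum model of acetonitrile came out 1.3 kcal/mol too low, which counts as a hit. The blind forecast of -50.0 kcal/mol for the reaction energy in electronic energy between the separate, relaxed molecules of the two sides at ωB97M-V/def2-TZVP//B3LYP-D3(BJ)/ma-def2-SVP (with p functions on hydrogen) in a conductor-like polarizable continuum model of acetonitrile came out 6.8 kcal/mol too low.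

Next we change the kind of energy, one rung at a time. With the vibrational ground state included, going from electronic energy to electronic energy with zero-point energy at B3LYP-D3(BJ)/ma-def2-SVP (with p functions on hydrogen) in a conductor-like polarizable continuum model of acetonitrile moves the barrier, counted from the separated molecules, by 0.3 kcal/mol, which counts as about the same. For the thermal step, going from electronic energy to enthalpy at B3LYP-D3(BJ)/ma-def2-SVP (with p functions on hydrogen) in a conductor-like polarizable continuum model of acetonitrile moves the barrier, counted from the separated molecules, by 0.1 kcal/mol, which counts as about the same. Then comes the free energy, where going from electronic energy to free energy (harmonic, 1 atm) at B3LYP-D3(BJ)/ma-def2-SVP (with p functions on hydrogen) in a conductor-like polarizable continuum model of acetonitrile raises the barrier, counted from the separated molecules, by 6.9 kcal/mol. The treatment of low modes after Grimme lets each vibration's entropy lie between that of a harmonic oscillator and that of a free rotor, closer to the rotor the softer the vibration is, while zero-point energy and enthalpy stay harmonic. With that treatment in place, going from electronic energy to free energy (low modes after Grimme, 1 atm) at B3LYP-D3(BJ)/ma-def2-SVP (with p functions on hydrogen) in a conductor-like polarizable continuum model of acetonitrile raises the barrier, counted from the separated molecules, by 7.2 kcal/mol. Changing the standard state as well, we arrive at a barrier in free energy (low modes after Grimme, 1 M) above the separated molecules at ωB97M-V/def2-TZVP//B3LYP-D3(BJ)/ma-def2-SVP (with p functions on hydrogen) in a conductor-like polarizable continuum model of acetonitrile that comes to 13.6 kcal/mol.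

Finally we keep the geometries and swap the level: with the saddle point and the minima on both sides kept as optimised at B3LYP-D3(BJ)/ma-def2-SVP (with p functions on hydrogen), the barrier in electronic energy above the separated molecules in a conductor-like polarizable continuum model of acetonitrile comes to 9.3 kcal/mol at B3LYP-D3(BJ)/ma-def2-SVP (with p functions on hydrogen), 6.3 kcal/mol at PBE0-D3(BJ)/def2-TZVP, 9.5 kcal/mol at ωB97X-D/def2-TZVP and 8.3 kcal/mol at ωB97M-V/def2-TZVP.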